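How high is the barrier for carrying a hydrogen from carbon to metal in this step?

`[Pd+:1]<-1(<-[P:4](C)(C)CCC[P:2]1(C)C)[CH2:5][CH2:3]c1cc(CC)ccc1N(c1nc(cc(C)n1)C)C>>[PdH+:1]<-1<-2(<-[CH:3](c3c(ccc(c3)CC)N(c3nc(cc(n3)C)C)C)=[CH2:5]2)<-[P:2](C)(C)CCC[P:4]1(C)C`

The drawing shows a beta-hydride elimination at cationic palladium. In the first drawing an alkyl chain sits on the metal through C5, and the neighbouring C3 carries H3 and an aryl ring. Energies and coordinates come from OrbMol v2 (a neural network potential). At the start Pd1 carries bis(dimethylphosphino)propane. Its phosphorus atoms P2 and P4 form a chelate ring with the metal through their carbon tether, and each also carries methyl groups. The aryl ring on C3 bears an ethyl group and, on the carbon next to its point of attachment, a nitrogen. That nitrogen holds a methyl group and a dimethylpyrimidine ring. An arrow shows a ligand atom that lends electrons to the metal, and arrows from neighbouring carbons stand together for one side-on hold. By the drawing, Pd1-H3 forms, and C3-H3 breaks; C3 joins Pd1 as part of the bound alkene. In the second drawing C5 is the bare end of the alkene, and C3 is the end that holds the aryl ring.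

Does H3 already touch the metal before the step begins? At the start H3 and C3 are held by Pd1 in an agostic contact, which the drawing does not show. Which atoms face each other across the metal? On Pd1, C5 lies opposite P4 at the start and the former H3 opposite P2 at the end; forms with the ligands rearranged were left out. What charge does the complex carry? The system holds one positive charge overall, with no counterion.

How far has H3 travelled at the transition state? C3-H3 is 1.18 Å in the first minimum and 1.70 Å at the transition state. Pd1-H3 is 1.59 Å at the saddle and 1.57 Å in the second minimum. Does the carbon chain already resemble the alkene at that stage? At the transition state C5-C3 is 1.41 Å; it is 1.50 Å in the first minimum and 1.37 Å in the second minimum. In the first minimum Pd1-C3 is 2.36 Å, at the transition state 2.30 Å. In the first minimum Pd1-C5 is 2.02 Å, at the saddle point 2.15 Å, in the second minimum 2.28 Å. How does the phosphorus pair respond on the metal? Pd1-P2 runs from 2.24 Å in the first minimum to 2.32 Å at the saddle point and to 2.36 Å in the second minimum. In the first minimum Pd1-P4 is 2.36 Å, at the transition state 2.29 Å, in the second minimum 2.24 Å. The angle C5-Pd1-P2 passes from 94° through 95° at the saddle point to 87°.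

The energies come next, on one common scale. OrbMol v2 was fitted to ωB97M-V/def2-TZVPD; a small network taught at this level on similar steps corrected the electronic energies. Electronic energies hold no zero-point energy, while a hydrogen moves in this step. Numbers mean gas-phase electronic energy, measured from the starting minimum. The forward direction requires a climb of 5.8 kcal/mol to the saddle point. One initial conformer stands behind the barrier. The second minimum sits 3.5 kcal/mol above the first. In one direction, forward or back, the barrier lies near the method's error.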